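We start with what stands on the board: `CC(=O)[C:6]([CH:9]=[CH2:8])=[CH2:3].Clc1ccccc1[CH:5]=[O:2]>>CC(=O)[C:6]1=[CH:9][CH2:8][C@H:5](c2ccccc2Cl)[O:2][CH2:3]1`. On the left partner an acetyl group sits on C6, an inner carbon of the diene C3, C6, C9, C8, and C3 and C8 are its two methylene ends. On the right partner the aldehyde carbon C5 carries an ortho-chlorophenyl ring and a double bond to O2. Two bonds form, C8-C5 and C3-O2. In the same step C9-C6 rises to a double bond, and C8-C9, C6-C3 and C5-O2 each drop to a single bond. The product carries a six-membered ring with one oxygen in it. As drawn, from left to right, this step is a hetero-Diels-Alder reaction of a diene with a heterodienophile.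

The forecaster reasoned that the acetyl group would pull electron density from the diene. It reasoned that the aldehyde partner would be electron-poor as well. The forecaster concluded that two such partners would match weakly in their orbitals. One would then expect a barrier above that of a plain all-carbon case. For the end of the step, the forecaster reasoned that two pi bonds would be traded for two sigma bonds. It thought the new carbon-oxygen single bond would supply the drive. It judged that the strength of the carbonyl pi bond would trim the gain. A moderately exothermic step was what it expected.

One convention belongs on the board now: the level is ωB97M-V/def2-TZVP//B3LYP-D3(BJ)/def2-SVP in the gas phase, the energies are given in electronic energy and a barrier is counted from the separated molecules, unless something else is named. We begin with the bare electronic energy, where the calculation finds a barrier of 19.7 kcal/mol at ωB97M-V/def2-TZVP//B3LYP-D3(BJ)/def2-SVP in the gas phase, in electronic energy, above the separated molecules. The blind forecast of 29.0 kcal/mol for the barrier in electronic energy above the separated molecules at ωB97M-V/def2-TZVP//B3LYP-D3(BJ)/def2-SVP in the gas phase lies 9.3 kcal/mol over the calculated value.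

Zero-point energy comes next, with a barrier of 21.4 kcal/mol at ωB97M-V/def2-TZVP//B3LYP-D3(BJ)/def2-SVP in the gas phase, in electronic energy with zero-point energy, above the separated molecules. In enthalpy we write a barrier of 20.6 kcal/mol at ωB97M-V/def2-TZVP//B3LYP-D3(BJ)/def2-SVP in the gas phase, in enthalpy, above the separated molecules. Free energy is the next kind on the board, and it carries a barrier of 35.0 kcal/mol at ωB97M-V/def2-TZVP//B3LYP-D3(BJ)/def2-SVP in the gas phase, in free energy (harmonic, 1 atm), above the separated molecules. With the low modes after Grimme we have a barrier of 35.9 kcal/mol at ωB97M-V/def2-TZVP//B3LYP-D3(BJ)/def2-SVP in the gas phase, in free energy (low modes after Grimme, 1 atm), above the separated molecules.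

For dissolved molecules the standard state of a free energy is a reference concentration in moles per litre, in place of a reference pressure. The harmonic count on that footing comes to a barrier of 33.1 kcal/mol at ωB97M-V/def2-TZVP//B3LYP-D3(BJ)/def2-SVP in the gas phase, in free energy (harmonic, 1 M), above the separated molecules. The count with Grimme's low modes comes to a barrier of 34.0 kcal/mol at ωB97M-V/def2-TZVP//B3LYP-D3(BJ)/def2-SVP in the gas phase, in free energy (low modes after Grimme, 1 M), above the separated molecules.

A second starting point gives a barrier of 26.9 kcal/mol at ωB97M-V/def2-TZVP//B3LYP-D3(BJ)/def2-SVP in the gas phase, in electronic energy, above the complex of the two partners. In free energy the same zero gives a barrier of 31.0 kcal/mol at ωB97M-V/def2-TZVP//B3LYP-D3(BJ)/def2-SVP in the gas phase, in free energy (harmonic, 1 atm), above the complex of the two partners. How far apart do the two zeros lie? Counted from the complex of the two partners the barrier in electronic energy at B3LYP-D3(BJ)/def2-SVP in the gas phase is 8.8 kcal/mol higher than counted from the separated molecules. The depth of the complex is no sharp number here: in a double-zeta basis close partners borrow each other's basis functions, and that lowers both the complex and the transition state by a few kcal/mol against the separated molecules.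

Now we turn to where the step leads. The path has a -22.5 kcal/mol reaction energy at ωB97M-V/def2-TZVP//B3LYP-D3(BJ)/def2-SVP in the gas phase, in electronic energy, between the minima at the two ends of the path. We also note a -19.4 kcal/mol reaction energy at B3LYP-D3(BJ)/def2-SVP in the gas phase, in electronic energy, between the minima at the two ends of the path. We write down a -31.9 kcal/mol reaction energy at ωB97M-V/def2-TZVP//B3LYP-D3(BJ)/def2-SVP in the gas phase, in electronic energy, between the separate, relaxed molecules of the two sides. The blind forecast of -18.0 kcal/mol for the reaction energy in electronic energy between the separate, relaxed molecules of the two sides at ωB97M-V/def2-TZVP//B3LYP-D3(BJ)/def2-SVP in the gas phase lies 13.9 kcal/mol over the calculated value.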